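Cyclopropyl member: `C/[CH:9]=[CH:6]/[CH2:8][B-:1](F)(F)[N+:7](C1CC1)=[CH2:4]>>C[C@H:9]([CH2:4][N:7](C1CC1)[B:1](F)F)[CH:6]=[CH2:8]`

Methyl member: `C[N+:7](=[CH2:4])[B-:1](F)(F)[CH2:8]/[CH:6]=[CH:9]/C>>C[N:7]([CH2:4][C@@H:9](C)[CH:6]=[CH2:8])[B:1](F)F`

One class holds both reactions shown: taken from left to right as drawn, either one is a transfer of the allyl group from boron to the imine carbon within the adduct of an allylborane with an imine, over a ring of six, giving an aminoborane.

Single change between the two structures: the group on N7, cyclopropyl in the cyclopropyl member, methyl in the methyl member. The rest of the drawing is shared, and one account covers the two.

Left-hand side: one molecule, with a formal positive charge on N7 and a formal negative charge on B1. N7 is double-bonded to the methylene carbon C4. B1 carries two fluorines and a butenyl chain attached through C8, with the double bond between C6 and C9 and a methyl group on C9.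

Right-hand side: again one molecule, now with no formal charges. C4 links N7 to C9, C9 carries its methyl group and C6, and C6 ends in the terminal methylene carbon C8. B1 has three bonds: two to fluorine and one to N7.

C9-C4 forms and C8-B1 breaks. C6-C8 rises to a double bond. C9-C6 drops to a single bond. N7-C4 drops to a single bond.

On both sides the changed group is bonded to N7, an atom whose bond to C4 changes, and it stands next to C4 and B1.

Which member has the lower, that is the more negative, reaction energy is said only for differences above 1.0 kcal/mol; the same structures, those optimised in the gas phase, are used in both media; for both members the reaction energy is taken between the reactant and the product, each at its lowest located minimum, right-hand side less left-hand side; the level B3LYP-D3(BJ)/def2-SVP and electronic energy are common to the four reaction energies.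

Taken in the gas phase, the reaction energy is -23.2 kcal/mol in the cyclopropyl member's case and -22.2 kcal/mol in the methyl member's; neither is named as the lower, since 1.0 kcal/mol is too close to call.

In a conductor-like polarizable continuum model of acetonitrile the reaction energy of the cyclopropyl member is -17.3 kcal/mol and that of the methyl member -15.9 kcal/mol; the cyclopropyl member's reaction energy is the lower of the two, by 1.4 kcal/mol.

Subtracting the cyclopropyl member's reaction energy from the methyl member's gives the energy of a formal exchange: the methyl member's reaction forwards, the cyclopropyl member's backwards.

From the gas phase to the conductor-like model of acetonitrile, +5.9 kcal/mol is the shift of the cyclopropyl member's reaction energy and +6.3 kcal/mol that of the methyl member's; the difference was +1.0 kcal/mol and becomes +1.4 kcal/mol: a change of 0.4 kcal/mol.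

For 182 counted pairs from 134 reactions of the class, by size, reaction energies shift by 5.5 kcal/mol in the median and differences change by 0.6 kcal/mol; eight in ten differences change by no more than 1.2 kcal/mol; 102 pairs can be ranked in the gas phase, and in the conductor-like model of acetonitrile the ranking is unchanged in 86, reversed in none and lost, as too close, in 16; this pair is one of the pairs counted for the class.

Given a further pair from this class, take the difference in the conductor-like model of acetonitrile to be its value in the gas phase: within 1.2 kcal/mol of that value eight times out of ten; the ranking is kept in 86 of 102 ranked pairs; single reaction energies are shifted at least twice as much, 5.5 kcal/mol against 0.6 kcal/mol in the median; the 1.2 kcal/mol reflects how the differences scatter, not how accurate the continuum model is.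

Held against that rule, this pair's difference changes by 0.4 kcal/mol, within the rule's 1.2 kcal/mol; no ranking can be given in the gas phase; in the conductor-like model of acetonitrile the cyclopropyl member is the lower.

How often such an estimate holds was counted on some computed cases of the class; for further cases it may hold less often.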